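`CO[C@@H]1[C@@H]([N+](=O)[O-])[C@@H:9]2[C:7](=O)[O:5][C@H:3]1[CH:6]=[CH:4]2`

Which bonds have to break here? Look for C9-C7 and C3-O5 in the reaction as drawn: `CO[C@@H]1[C@@H]([N+](=O)[O-])[C@@H:9]2[C:7](=O)[O:5][C@H:3]1[CH:6]=[CH:4]2>>O=[C:7]=[O:5].CO[C@@H]1[C@@H]([N+](=O)[O-])[CH:9]=[CH:4][CH:6]=[CH:3]1`. As drawn, from left to right, this step is a retro-Diels-Alder loss of carbon dioxide from the bicyclic adduct of a 2-pyrone and an alkene.

What are you looking at in the reactant? Take C9 and C3 as the two bridgeheads, and you can count three bridges between them, each of two atoms. One bridge is C7 and O5, an ester link in which C7 also carries a carbonyl oxygen. A second is C4 and C6, joined by a double bond. The third is a pair of saturated carbons: the one bonded to C9 bears the nitro group, and the one bonded to C3 bears the methoxy group. Each bridgehead carries one hydrogen.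

What leaves? C7 and O5 depart as carbon dioxide, and O5-C7 rises to a double bond. What is new in the six-membered carbon ring that remains? C9-C4 rises to a double bond, C6-C3 rises to a double bond, and C4-C6 drops to a single bond. C9 and C3 each now bear a hydrogen and one end of a diene.

In this class one molecule passes through the saddle point; its barriers here are measured from the reactant at its lowest located minimum, at B3LYP-D3(BJ)/def2-SVP, gas phase, on that level's own geometries and harmonic frequencies. The zero-point energy is the vibrational energy left at absolute zero; the saddle point's share less the starting point's is added to the electronic barrier. For this step the calculation gives 32.8 kcal/mol in electronic energy and 30.1 kcal/mol with zero-point energy: its correction is -2.7 kcal/mol. In the 413 steps counted for this class the median correction is -2.6 kcal/mol, four in five from -2.7 kcal/mol to -2.4 kcal/mol; this step's correction lies at the lower end of that range. With only the electronic barrier of a further step in hand: take off 2.6 kcal/mol, keep 0.2 kcal/mol as margin; at least four of five counted steps lay inside. The rule's answer for this step is 30.2 kcal/mol, the calculated barrier 30.1 kcal/mol; they part by 0.1 kcal/mol: inside the margin. B3LYP-D3(BJ)/def2-SVP puts this step's electronic barrier too low: on the same geometries ωB97M-V/def2-TZVP gives 40.5 kcal/mol.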